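`O=c1o[cH:9][cH:3][cH:7][cH:2]1.CC(=O)N(C)[CH:6]=[CH2:5]>>CC(=O)N(C)[C@@H:6]1[C@H:2]2C(=O)O[C@H:9]([CH:3]=[CH:7]2)[CH2:5]1`

`O=c1o[cH:9][cH:3][cH:7][cH:2]1.Cc1ccc([CH:6]=[CH2:5])cc1>>Cc1ccc([C@H:6]2[C@@H:2]3C(=O)O[C@@H:9]([CH:3]=[CH:7]3)[CH2:5]2)cc1`

Taken from left to right as drawn, the one reaction is a Diels-Alder reaction of a 2-pyrone with an alkene and so is the other.

A single group separates the two structures: on the alkene carbon C6, the acetyl(methyl)amino member carries a nitrogen bearing a methyl group and an acetyl group, whereas the 4-methylphenyl member carries a benzene ring, bonded to C6 through one ring carbon, with a methyl group at the ring position opposite that bond. The left-hand side of each reaction holds two separate molecules: the same pyrone and the alkene, whose other carbon, C5, is a methylene end. In the pyrone, C2 is bonded to the carbonyl carbon, C9 to the ring oxygen, and C7 and C3 link C2 to C9. The right-hand side of each reaction holds one molecule. It has two bonds that the left-hand side does not have, C2-C6 and C9-C5. No link between two atoms is gone, but C2-C7, C3-C9 and C6-C5 each drop to a single bond, and C7-C3 rises to a double bond. C2 and C9 are now bridgeheads, joined by three bridges: the carbonyl carbon and ring oxygen, C7 and C3, and C6 and C5. On the right-hand side the changed group sits on C6 again, now a ring atom bonded to C2 and C5; on each side of each reaction, it sits directly on an atom whose bonds change.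

The structures of reactants and products were optimised once, in the gas phase, and both media use them; what is compared throughout is the electronic reaction energy at B3LYP-D3(BJ)/def2-SVP; lower means more negative or less positive, and a lower member is named only where the two differ by more than 1.0 kcal/mol; for both members the reaction energy is taken between the separate, relaxed molecules of the two sides, right-hand side less left-hand side. The acetyl(methyl)amino member has a reaction energy of -18.8 kcal/mol in the gas phase, the 4-methylphenyl member one of -23.3 kcal/mol; the difference comes to 4.5 kcal/mol, and the lower value belongs to the 4-methylphenyl member. In a conductor-like polarizable continuum model of acetonitrile, -19.4 kcal/mol is computed as the reaction energy of the acetyl(methyl)amino member, -22.3 kcal/mol as that of the 4-methylphenyl member; the difference comes to 2.9 kcal/mol, and the lower value belongs to the 4-methylphenyl member. Subtracting the acetyl(methyl)amino member's reaction energy from the 4-methylphenyl member's gives the energy of a formal exchange: the 4-methylphenyl member's reaction forwards, the acetyl(methyl)amino member's backwards. From the gas phase to the conductor-like model of acetonitrile, -0.6 kcal/mol is the shift of the acetyl(methyl)amino member's reaction energy and +1.0 kcal/mol that of the 4-methylphenyl member's; the difference between the two changes by 1.6 kcal/mol, from -4.5 kcal/mol to -2.9 kcal/mol. Within the class (178 counted pairs from 125 reactions), a reaction energy shifts by 1.0 kcal/mol in the median, a difference by 0.4 kcal/mol (sizes only); eight in ten differences change by 0.8 kcal/mol at most; a lower member can be named in the gas phase in 124 pairs: in the conductor-like model of acetonitrile the same member is lower in 115, the other in none, and the call is too close in 9; that count includes this pair. For a pair of the class that was not counted, carry the difference in the gas phase over unchanged; eight times out of ten the difference in the conductor-like model of acetonitrile lies within 0.8 kcal/mol of that; in 115 of the 124 ranked pairs the lower member stays the same; the 0.4 kcal/mol of a difference compares with 1.0 kcal/mol for a reaction energy on its own: at least double; the accuracy of the continuum model is not what these counts test. This pair: a change of 1.6 kcal/mol in the difference, outside the 0.8 kcal/mol that covers eight pairs in ten; the ranking is the same both times: the 4-methylphenyl member lies lower in the gas phase and in the conductor-like model of acetonitrile.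

How often such an estimate holds was counted on some computed cases of the class; for further cases it may hold less often.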